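A: Take `CO[C:7](=[CH2:2])[CH-:3][N+:6](c1ccoc1)=[CH2:1]>>CO[C:7]1=[CH:3][N:6](c2ccoc2)[CH2:1][CH2:2]1`. The bond to be made is C1-C2, and as drawn no bond breaks.

B: What happens to the bonds around it?

A: N6-C1 drops to a single bond, C7-C2 drops to a single bond, and C3-C7 rises to a double bond.

B: Which atoms carry the charges on the left?

A: N6 is drawn with the plus charge and C3 with the minus charge; the right side is drawn neutral. There, C1, C2, C7, C3 and N6 make up a five-membered ring, with the methoxy group on C7 and the furan ring on N6.

B: So what do we call the step?

A: The step drawn here, read from left to right, is a 1,5-electrocyclisation of a C-vinyl azomethine ylide.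

B: Where was the geometry found?

A: The saddle point and the minima on both sides were optimised at B3LYP-D3(BJ)/def2-SVP in the gas phase. Every other level here is a single point on those geometries.

B: Then I have two questions. How high is the barrier at that level, and how far does the number differ at the others?

A: Unless something else is named, barriers are counted from the reactant at its lowest located minimum and given in electronic energy, in the gas phase, at B3LYP-D3(BJ)/def2-SVP. The closure of C1-C2 faces a barrier of 9.9 kcal/mol in electronic energy above the reactant at its lowest located minimum at B3LYP-D3(BJ)/def2-SVP in the gas phase.

B: And what separates the two ends of the step?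

A: The calculation finds a reaction energy that comes to -40.6 kcal/mol in electronic energy between the reactant and the product, each at its lowest located minimum at B3LYP-D3(BJ)/def2-SVP in the gas phase.

B: Next comes B3LYP-D3(BJ)/6-31G(d), which has another basis set. What does it give for the same two quantities?

A: For the saddle point there is a barrier of 8.8 kcal/mol in electronic energy above the reactant at its lowest located minimum at B3LYP-D3(BJ)/6-31G(d)//B3LYP-D3(BJ)/def2-SVP in the gas phase. For the two ends there is a reaction energy that comes to -41.9 kcal/mol in electronic energy between the reactant and the product, each at its lowest located minimum at B3LYP-D3(BJ)/6-31G(d)//B3LYP-D3(BJ)/def2-SVP in the gas phase.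

B: How large is the shift in the barrier?

A: Going from B3LYP-D3(BJ)/def2-SVP to B3LYP-D3(BJ)/6-31G(d)//B3LYP-D3(BJ)/def2-SVP, in electronic energy in the gas phase, lowers the barrier, counted from the reactant at its lowest located minimum, by 1.1 kcal/mol.

B: And what about B3LYP/6-31G(d)?

A: Here the step has a barrier of 9.8 kcal/mol in electronic energy above the reactant at its lowest located minimum at B3LYP/6-31G(d)//B3LYP-D3(BJ)/def2-SVP in the gas phase. Its two ends are separated by a reaction energy that comes to -41.6 kcal/mol in electronic energy between the reactant and the product, each at its lowest located minimum at B3LYP/6-31G(d)//B3LYP-D3(BJ)/def2-SVP in the gas phase.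

B: And the shift for that one?

A: Going from B3LYP-D3(BJ)/def2-SVP to B3LYP/6-31G(d)//B3LYP-D3(BJ)/def2-SVP, in electronic energy in the gas phase, moves the barrier, counted from the reactant at its lowest located minimum, by 0.1 kcal/mol: the two values count as about the same.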